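Five atoms make up the ring in which the bonds change, and the labels on the reaction as drawn mark them: `N#C[C:1]#[N+:4][O-:8].FC(F)(F)[C:2](c1ccco1)=[O:7]>>N#C[C:1]1=[N:4][O:8][C@:2](c2ccco2)(C(F)(F)F)[O:7]1`. The step drawn here, read from left to right, is a 1,3-dipolar cycloaddition of a nitrile oxide to a carbonyl group. C1, N4 and O8 belong to `N#C[C:1]#[N+:4][O-:8]`, where the cyano group stands on C1 and formal charges sit on N4 and O8. C2 and O7 belong to `[O:7]=[C:2](c1ccco1)C(F)(F)F`, where the carbonyl carbon C2 bears the furan ring and the trifluoromethyl group. Two new bonds close the ring: C1-O7 and O8-C2. O7-C2 drops to a single bond, C1-N4 is drawn as a double bond in the product, and the formal charges are gone.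

What follows concerns one saddle point, quoted in several ways. How high does it stand? How does that figure move with the kind of energy, with the level of theory and with the medium?

The setting, unless another is named: electronic energy, ωB97M-V/def2-TZVP//B3LYP-D3(BJ)/def2-SVP, the gas phase, with a barrier measured from the separated molecules. For the step above, the calculation arrives at a barrier that comes to 16.2 kcal/mol in electronic energy above the separated molecules at ωB97M-V/def2-TZVP//B3LYP-D3(BJ)/def2-SVP in the gas phase. Next along the series of energies, the same saddle point carries a barrier that comes to 15.9 kcal/mol in electronic energy with zero-point energy above the separated molecules at ωB97M-V/def2-TZVP//B3LYP-D3(BJ)/def2-SVP in the gas phase. With enthalpy, the entry is a barrier that comes to 15.5 kcal/mol in enthalpy above the separated molecules at ωB97M-V/def2-TZVP//B3LYP-D3(BJ)/def2-SVP in the gas phase. The barrier, counted from the separated molecules, moves by 0.7 kcal/mol when enthalpy takes the place of electronic energy at B3LYP-D3(BJ)/def2-SVP in the gas phase: the two values count as about the same.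

The free energy of activation is the difference in Gibbs free energy between the saddle point and the separated reactants, at a stated temperature and standard state. On that footing the step has a barrier that comes to 27.1 kcal/mol in free energy (harmonic, 1 atm) above the separated molecules at ωB97M-V/def2-TZVP//B3LYP-D3(BJ)/def2-SVP in the gas phase. The treatment of the low modes is the next choice, and it yields a barrier that comes to 27.9 kcal/mol in free energy (low modes after Grimme, 1 atm) above the separated molecules at ωB97M-V/def2-TZVP//B3LYP-D3(BJ)/def2-SVP in the gas phase. The standard state remains, and here the two treatments stand at a barrier that comes to 25.3 kcal/mol in free energy (harmonic, 1 M) above the separated molecules at ωB97M-V/def2-TZVP//B3LYP-D3(BJ)/def2-SVP in the gas phase and a barrier that comes to 26.1 kcal/mol in free energy (low modes after Grimme, 1 M) above the separated molecules at ωB97M-V/def2-TZVP//B3LYP-D3(BJ)/def2-SVP in the gas phase. The comparison can also be made at the level of the optimisation: the barrier, counted from the separated molecules, rises by 10.9 kcal/mol when free energy (harmonic, 1 atm) takes the place of electronic energy at B3LYP-D3(BJ)/def2-SVP in the gas phase.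

What do other levels make of the same geometries? In the calculation, the barrier in electronic energy above the separated molecules in the gas phase, always with the saddle point and the minima on both sides as optimised at B3LYP-D3(BJ)/def2-SVP, comes to 14.0 kcal/mol at B3LYP-D3(BJ)/def2-SVP, 17.3 kcal/mol at B3LYP/6-31G(d), 20.2 kcal/mol at M06-2X/def2-TZVP, 16.9 kcal/mol at PBE0-D3(BJ)/def2-TZVP and 16.2 kcal/mol at ωB97M-V/def2-TZVP. Each can be set against the level of the geometry. With B3LYP-D3(BJ)/def2-SVP as the reference, B3LYP/6-31G(d)//B3LYP-D3(BJ)/def2-SVP gives a barrier, counted from the separated molecules, that is 3.3 kcal/mol higher, in electronic energy in the gas phase. With B3LYP-D3(BJ)/def2-SVP as the reference, PBE0-D3(BJ)/def2-TZVP//B3LYP-D3(BJ)/def2-SVP gives a barrier, counted from the separated molecules, that is 2.9 kcal/mol higher, in electronic energy in the gas phase. With B3LYP-D3(BJ)/def2-SVP as the reference, M06-2X/def2-TZVP//B3LYP-D3(BJ)/def2-SVP gives a barrier, counted from the separated molecules, that is 6.2 kcal/mol higher, in electronic energy in the gas phase.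

The medium is the last question, and two solvents with two continuum models each are at hand. For the first solvent, the barrier, counted from the separated molecules, rises by 1.6 kcal/mol on the way from the gas phase into a conductor-like polarizable continuum model of toluene, at B3LYP-D3(BJ)/def2-SVP, in electronic energy, and the barrier, counted from the separated molecules, rises by 2.4 kcal/mol on the way from the gas phase into the SMD (solvation model based on density) continuum model of toluene, at B3LYP-D3(BJ)/def2-SVP, in electronic energy. For the second, the barrier, counted from the separated molecules, rises by 2.8 kcal/mol on the way from the gas phase into a conductor-like polarizable continuum model of acetonitrile, at B3LYP-D3(BJ)/def2-SVP, in electronic energy, and the barrier, counted from the separated molecules, rises by 2.9 kcal/mol on the way from the gas phase into the SMD (solvation model based on density) continuum model of acetonitrile, at B3LYP-D3(BJ)/def2-SVP, in electronic energy.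

The ring closure carries a -14.3 kcal/mol reaction energy in electronic energy between the minima at the two ends of the path at B3LYP-D3(BJ)/def2-SVP in the gas phase. The step ends with a -28.1 kcal/mol reaction energy in electronic energy between the minima at the two ends of the path at ωB97M-V/def2-TZVP//B3LYP-D3(BJ)/def2-SVP in the gas phase.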